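Look at the open chain the way the forecaster did. The forecaster thought of a four-carbon chain closing on itself, with its two ends meeting to make a four-membered ring.

Here is the reactant: `C/[C:6](N)=[C:7](O)\[CH:8]=[CH:2]/O`. Which atoms are the ends? C6 and C2. C6 bears a methyl group and an amino group, C2 bears a hydroxyl group, and C7 bears a second hydroxyl group. In the product, `C[C@@:6]1(N)[C@H:2](O)[CH:8]=[C:7]1O`, the C6-C2 bond forms. C7-C6 drops to a single bond, C7-C8 rises to a double bond, and C2-C8 drops to a single bond. The ring has four atoms: C6, C7, C8 and C2.

What did the forecaster make of the substituents? The forecaster reasoned that the amino and hydroxyl groups would do nothing much for a transition state whose two ends are turning tetrahedral. It reasoned that the reactant enjoys conjugation over four carbons, and that the product would keep only one double bond inside a small ring. The forecaster concluded that the closure should cost energy. From that it inferred that the transition state should lie near the product, with the new bond already developed.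

And the distance between the ends? The forecaster thought of the unsubstituted ring closure as its reference, and it expected the groups on C6 to stretch the separation slightly. For the barrier, the forecaster reasoned that closures of this kind should be demanding, and that the substituents would do nothing much to ease the climb.

Now you turn to the calculation. As for the course of the path, the path runs in one stage. The calculation gives the saddle point a single imaginary frequency of 457i cm-1. How close have the ends come? The calculation gives a C6-C2 distance of 2.23 Å at the transition state, to be set beside a C6-C2 distance of 1.60 Å at the product end of the path.

How much bond is there at that separation? A word on terms comes in here: by bond order is meant the Wiberg bond order in the IAO basis, by charge the IAO charge, at B3LYP-D3(BJ)/def2-SVP. The calculation gives C6-C2 with a bond order of 0.42 at the transition state, and C6-C2 stands at 44% of its change in bond order. Around the rest of the ring you find C7-C6 with a bond order of 1.22, C7-C8 with a bond order of 1.50 and C2-C8 with a bond order of 1.29. Does charge build up on either end? The calculation puts 0.06 e on C6 at the reactant end of the path and 0.08 e on C6 at the transition state. For the other end it gives 0.08 e on C2 at the reactant end of the path and 0.06 e on C2 at the transition state.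

Now the energies, and you need the convention at this point: unless something else is named, an energy here is an electronic energy at ωB97M-V/def2-TZVP on geometries from B3LYP-D3(BJ)/def2-SVP in the gas phase, and a barrier is counted from the minimum at the reactant end of the path. How high is the climb? The calculation gives a 48.3 kcal/mol barrier in electronic energy above the minimum at the reactant end of the path at ωB97M-V/def2-TZVP//B3LYP-D3(BJ)/def2-SVP in the gas phase. Across the whole step it gives a reaction energy of 9.3 kcal/mol in electronic energy between the minima at the two ends of the path at ωB97M-V/def2-TZVP//B3LYP-D3(BJ)/def2-SVP in the gas phase.

That leaves the three items to go through, one at a time. On the separation of the two ends: the blind forecast of 2.15 Å for C6-C2 at the transition state came out 0.08 Å too short, which counts as a hit. On the place of the saddle point along the path: the blind forecast that the transition state would be late does not hold: this is a central transition state. On the height of the climb: the blind forecast of 40.0 kcal/mol for the barrier in electronic energy above the minimum at the reactant end of the path at ωB97M-V/def2-TZVP//B3LYP-D3(BJ)/def2-SVP in the gas phase came out 8.3 kcal/mol too low.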